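Look at what sits on the reacting carbons in `O=[N+]([O-])c1cccc([C@:6]23[CH:9]=[CH:5][C@H:10]([CH:11]=[CH:2]2)[CH2:7][CH2:3]3)c1>>O=[N+]([O-])c1cccc(-[c:6]2[cH:9][cH:5][cH:10][cH:11][cH:2]2)c1.[CH2:7]=[CH2:3]`: C6 carries a phenyl ring with a nitro group meta to C6, and C10 carries one hydrogen. The step drawn here, read from left to right, is a retro-Diels-Alder loss of an alkene from a bicyclooctadiene to an arene.

C6 and C10 are the two bridgeheads of the reactant, and three bridges of two carbons each run between them. One bridge is C9 and C5, joined by a double bond. The second is C2 and C11, also joined by a double bond. The third is C3 and C7, two methylene carbons joined by a single bond. C6 is bonded to C9, C2 and C3 and to the nitrophenyl ring, so it has no hydrogen. C10 is bonded to C5, C11 and C7, and its hydrogen completes its four bonds. C9, C5, C2 and C11 each bear one hydrogen, and C3 and C7 each bear two.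

Two bonds break: C6-C3 and C10-C7. These are the two bonds that tie the saturated bridge to the bridgeheads. C7-C3 rises to a double bond, and that bridge comes off as ethene. No bond forms between atoms that were apart in the reactant. C6-C9, C6-C2, C5-C10 and C10-C11 are single bonds as drawn in the reactant, and each gains double-bond character. C9-C5 and C11-C2 start as the two double bonds and end as bonds of the new benzene ring. That ring is new in the product, a biphenyl: C6 bears the nitrophenyl ring and C10 its hydrogen.

Barriers from the reactant at its lowest located minimum, in electronic energy, in the gas phase, on geometries optimised at B3LYP-D3(BJ)/def2-SVP. Between B3LYP-D3(BJ)/def2-SVP and ωB97M-V/def2-TZVP this step's barrier moves by +7.4 kcal/mol: from 26.7 kcal/mol to 34.1 kcal/mol. In its class, 78 steps computed alike, the same change comes to +6.8 kcal/mol in the median and to between +6.0 kcal/mol and +8.0 kcal/mol in eight of ten: this step lies inside that span. What to allow for on a next step of this class computed alike: 1.2 kcal/mol around the barrier at B3LYP-D3(BJ)/def2-SVP with the class's median added, as in eight of ten or more of these steps. Held against this step: the sum, 33.5 kcal/mol, lies 0.6 kcal/mol from the barrier at ωB97M-V/def2-TZVP, 34.1 kcal/mol: inside the allowance.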